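Let us look first at what stands on the board: `CO[c:5]1o[cH:4][cH:9][cH:7]1` and `N#Cc1cccc([CH:3]=[O:8])c1`. In the first molecule a ring of five atoms holds one oxygen, and that oxygen is bonded to both C4 and C5. C5 also carries the methoxy group, while C4 carries only a hydrogen. C7 and C9 lie between them, each with its own hydrogen. In the second molecule C3 is the aldehyde carbon, doubly bonded to O8, and it bears a hydrogen and a benzene ring with the cyano group on it.

Two new bonds have to join these molecules, and we can pair the ends in two ways. In the ortho pairing, C5-C3 forms and C4-O8 forms: `CO[c:5]1o[cH:4][cH:9][cH:7]1.N#Cc1cccc([CH:3]=[O:8])c1>>CO[C@:5]12O[C@H:4]([CH:9]=[CH:7]1)[O:8][C@@H:3]2c1cccc(C#N)c1`. In the meta pairing, C4-C3 forms and C5-O8 forms: `CO[c:5]1o[cH:4][cH:9][cH:7]1.N#Cc1cccc([CH:3]=[O:8])c1>>CO[C@@:5]12O[C@@H:4]([CH:9]=[CH:7]1)[C@@H:3](c1cccc(C#N)c1)[O:8]2`. Either way, C7-C9 rises to a double bond, C5-C7 and C4-C9 drop to single bonds, and C3-O8 drops to a single bond. Each pairing then comes as an endo and an exo path, made of the same bonds. For ortho we write `CO[C@]12C=C[C@H](O[C@@H]1c1cccc(C#N)c1)O2` and `CO[C@@]12C=C[C@@H](O[C@@H]1c1cccc(C#N)c1)O2`, for meta `CO[C@]12C=C[C@H](O1)[C@@H](c1cccc(C#N)c1)O2` and `CO[C@]12C=C[C@H](O1)[C@H](c1cccc(C#N)c1)O2`. That leaves us four paths, and at each transition state the reacting atoms form a ring of six atoms.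

What would one expect from the drawings alone? The forecaster reasoned that the oxygen donor on C5 would push electron density to the far terminus C4. It reasoned that the electrophilic carbon C3 should therefore bond at C4, with O8 closing onto C5. The forecaster argued that this meta pairing would give a product carbon bearing three oxygens, and it thought that such a carbon would be comfortable. The forecaster expected that the ortho pairing would lie higher for both endo and exo because it would force C3 onto C5 and set the aryl group against the methoxy group. The forecaster reasoned that the aryl group would gain contact with the ring in the endo arrangement, and it expected endo below exo in both pairings. The forecaster judged that the split between the pairings would be larger than the split between endo and exo.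

Unless something else is named, an energy here is an electronic energy at ωB97M-V/def2-TZVP on geometries from B3LYP-D3(BJ)/def2-SVP in the gas phase and a barrier is counted from the separated molecules. The blind forecast that the barriers would rise in the order the endo meta path, the exo meta path, the endo ortho path and the exo ortho path holds as far as the calculation tells them apart: in rising order of the barrier in electronic energy above the separated molecules at ωB97M-V/def2-TZVP//B3LYP-D3(BJ)/def2-SVP in the gas phase: the endo meta path, 13.2 kcal/mol; the exo meta path, 14.7 kcal/mol; the endo ortho path, 23.1 kcal/mol, and the exo ortho path, 23.7 kcal/mol, about the same.

Between the two paths that form C4-C3, the endo meta path is favoured over the exo meta path, of the paths computed. For those two paths, the barrier in electronic energy above the separated molecules at ωB97M-V/def2-TZVP//B3LYP-D3(BJ)/def2-SVP in the gas phase of the exo meta path lies 1.5 kcal/mol above that of the endo meta path. Across the fork, on the endo side, the barrier in electronic energy above the separated molecules at ωB97M-V/def2-TZVP//B3LYP-D3(BJ)/def2-SVP in the gas phase of the endo ortho path lies 9.9 kcal/mol above that of the endo meta path.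

Now we turn to the transition states themselves, and to what they share. Bond orders are Wiberg bond orders in the IAO basis and charges are IAO charges, at B3LYP-D3(BJ)/def2-SVP. The transition state is central in all four paths. How far have the new bonds come on each path? In the meta pairing, the two forming bonds have made 51% of their change in bond order on average at the transition state of the endo meta path, and the two forming bonds have made 50% of their change in bond order on average at the transition state of the exo meta path. In the ortho pairing, the two forming bonds have made 53% of their change in bond order on average at the transition state of the endo ortho path, and the two forming bonds have made 55% of their change in bond order on average at the transition state of the exo ortho path.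

Do the two new bonds of a path keep pace with each other? In rising order of the synchronicity at the transition state: the endo meta path, 0.64, and the exo meta path, 0.66, about the same; the endo ortho path, 0.91; the exo ortho path, 0.98. Looking inside the meta pairing, C4-C3 is further along than C5-O8 at the transition state of the endo meta path, and at the transition state of the exo meta path, C5-O8 is less advanced than C4-C3. On the exo side of the ortho pairing, C5-C3 and C4-O8 are about equally far along at the transition state of the exo ortho path.

Where do the four transition states differ? For the carbonyl carbon, in rising order of the charge on C3 at the transition state: the exo ortho path, 0.07 e, and the endo ortho path, 0.09 e, about the same; the endo meta path, 0.13 e, and the exo meta path, 0.13 e, about the same.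

Does the barrier go along with the charge on C3?

Among the four paths, in every pair that differs in both, the lower barrier in electronic energy above the separated molecules at ωB97M-V/def2-TZVP//B3LYP-D3(BJ)/def2-SVP in the gas phase goes with the more positive charge on C3 at the transition state; in one further pair the barrier differs though that charge does not.

Now we read O8, the other atom of that group: in rising order of the charge on O8 at the transition state: the endo meta path, -0.56 e, and the exo meta path, -0.55 e, about the same; the endo ortho path, -0.46 e, and the exo ortho path, -0.45 e, about the same.

Does the barrier go along with the charge on O8?

Among the four paths, in every pair that differs in both, the lower barrier in electronic energy above the separated molecules at ωB97M-V/def2-TZVP//B3LYP-D3(BJ)/def2-SVP in the gas phase goes with the more negative charge on O8 at the transition state; in one further pair the barrier differs though that charge does not.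

Last, we come to the reaction energies. We start with a reaction energy of -4.9 kcal/mol in electronic energy between the separate, relaxed molecules of the two sides at ωB97M-V/def2-TZVP//B3LYP-D3(BJ)/def2-SVP in the gas phase on the endo meta path. Next stands a reaction energy of -4.7 kcal/mol in electronic energy between the separate, relaxed molecules of the two sides at ωB97M-V/def2-TZVP//B3LYP-D3(BJ)/def2-SVP in the gas phase on the exo meta path. On the ortho side there is a reaction energy of -1.5 kcal/mol in electronic energy between the separate, relaxed molecules of the two sides at ωB97M-V/def2-TZVP//B3LYP-D3(BJ)/def2-SVP in the gas phase on the endo ortho path. Beside it we write a reaction energy of -0.5 kcal/mol in electronic energy between the separate, relaxed molecules of the two sides at ωB97M-V/def2-TZVP//B3LYP-D3(BJ)/def2-SVP in the gas phase on the exo ortho path.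

Does the barrier go along with the reaction energy?

Among the four paths, in every pair that differs in both, the lower barrier in electronic energy above the separated molecules at ωB97M-V/def2-TZVP//B3LYP-D3(BJ)/def2-SVP in the gas phase goes with the lower reaction energy between the separate, relaxed molecules of the two sides; in one further pair the barrier differs though the reaction energy does not.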